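A: In `CO[C:3](/[CH:7]=[CH:1]\[CH:8]=[CH2:4])=[CH2:5]>>CO[C:3]1=[CH:7][CH:1]=[CH:8][CH2:4][CH2:5]1`, C4-C5 forms and closes the ring. Along the chain, C3-C5 drops to a single bond, C7-C3 rises to a double bond, C1-C7 drops to a single bond, C8-C1 rises to a double bond and C4-C8 drops to a single bond. As drawn, nothing breaks outright.

B: And what separates the two reactions you want to compare?

A: One group on C3. It is methoxy in `[CH2:4]=[CH:8]/[CH:1]=[CH:7]\[C:3](=[CH2:5])OC` and trifluoromethyl in `[CH2:4]=[CH:8]/[CH:1]=[CH:7]\[C:3](=[CH2:5])C(F)(F)F`. The group itself is part of none of the bonds that change. It sits on C3, an atom with two changing bonds in the chain, and C3 is joined to C5, one end of the new bond.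

B: Then the group stands next to the bond being made. What does the swap do to the barrier? What does it do to C4-C5 at the saddle point? And does it alter where the step ends?

A: Start with the energies. Energies are given in electronic energy at ωB97M-V/def2-TZVP//B3LYP-D3(BJ)/def2-SVP in the gas phase, unless something else is named, and a barrier is counted from the reactant at its lowest located minimum. In the calculation, going from the trifluoromethyl member to the methoxy member raises the barrier in electronic energy above the reactant at its lowest located minimum at ωB97M-V/def2-TZVP//B3LYP-D3(BJ)/def2-SVP in the gas phase by 6.7 kcal/mol, from 25.5 kcal/mol to 32.2 kcal/mol.

B: Now the transition state of each member. The new bond is the one to ask about. How long is C4-C5 in each?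

A: In the optimised structures, C4-C5 at the transition state of the trifluoromethyl member, 2.26 Å, is shorter than that bond at the transition state of the methoxy member, 2.31 Å.

B: How far has that bond come in each member?

A: The bond orders are of Wiberg's kind, in the IAO basis, at B3LYP-D3(BJ)/def2-SVP. By that measure, the share of its change in bond order that C4-C5 has made at the transition state of the trifluoromethyl member, 41%, and that at the transition state of the methoxy member, 39%, are about the same.

B: And where does each saddle point stand on its path?

A: On the computed paths, the transition state of the trifluoromethyl member is central, while the transition state of the methoxy member is early.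

B: What about the far end of the step, the two ring products?

A: For those, the calculation finds that the reaction energy in electronic energy between the separate, relaxed molecules of the two sides at ωB97M-V/def2-TZVP//B3LYP-D3(BJ)/def2-SVP in the gas phase for the methoxy member, -21.9 kcal/mol, is higher than that for the trifluoromethyl member, -25.9 kcal/mol.

B: One last check. What do the barriers look like at the level used for the geometries?

A: In that calculation, the barrier in electronic energy above the reactant at its lowest located minimum at B3LYP-D3(BJ)/def2-SVP in the gas phase for the trifluoromethyl member, 24.0 kcal/mol, is lower than that for the methoxy member, 29.8 kcal/mol.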